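`[CH:5]#[N+:4][CH2-:2].CC(C)[C:9]#[CH:6]>>CC(C)[C:9]1=[CH:6][CH:5]=[N:4][CH2:2]1`

`[CH:5]#[N+:4][CH2-:2].COC[C:9]#[CH:6]>>COC[C:9]1=[CH:6][CH:5]=[N:4][CH2:2]1`

The two reactions shown share their class: either one, taken from left to right as drawn, is a 1,3-dipolar cycloaddition of a nitrile ylide to an alkyne.

Same in both the isopropyl member and the methoxymethyl member: the left-hand side holds the nitrile ylide, with C5 triple-bonded to N4, a positive formal charge on N4 and a negative one on C2, beside a terminal alkyne whose triple bond is C6-C9. The right-hand side is one uncharged molecule, a five-membered ring of C9, C6, C5, N4 and C2. New bonds there: C5-C6 and C2-C9. The triple bond of the alkyne is gone, and C6-C9 is a double bond in the ring. The carbon-nitrogen triple bond of the ylide is gone as well, with a carbon-nitrogen double bond in its place. The one changed group is the substituent on C9: isopropyl in the isopropyl member, methoxymethyl in the methoxymethyl member. On both sides it sits directly on C9, an atom whose bonds change. One carbon separates the oxygen of the methoxymethyl group from C9.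

The four numbers rest on the structures optimised at B3LYP-D3(BJ)/def2-SVP, on which the harmonic frequencies are computed at the same level; two reaction energies within 1.0 kcal/mol of each other are too close to call; otherwise the more negative one is named as the lower; neither the level nor the medium changes: each number is a reaction energy at B3LYP-D3(BJ)/def2-SVP in the gas phase; for both members the reaction energy is taken between the separate, relaxed molecules of the two sides, right-hand side less left-hand side; the zero-point-corrected energy of a molecule is its electronic energy together with what its harmonic vibrations hold at absolute zero.

The isopropyl member has a reaction energy of -92.3 kcal/mol in electronic energy, the methoxymethyl member one of -94.3 kcal/mol: the methoxymethyl member is lower in reaction energy by 2.0 kcal/mol.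

In the zero-point-corrected energy the isopropyl member shows a reaction energy of -85.8 kcal/mol, the methoxymethyl member one of -87.8 kcal/mol; the two differ by 2.0 kcal/mol, with the methoxymethyl member the lower.

Run the methoxymethyl member's reaction forwards and the isopropyl member's backwards, on paper: the energy of that exchange is the methoxymethyl member's reaction energy less the isopropyl member's.

The shifts from electronic energy to the zero-point-corrected energy are +6.5 kcal/mol (the isopropyl member) and +6.5 kcal/mol (the methoxymethyl member); the difference is -2.0 kcal/mol both times: unchanged to the tenth.

From 305 reactions of this class 330 pairs were formed and counted: this change of the kind of energy shifts a reaction energy by 5.7 kcal/mol and the difference within a pair by 0.1 kcal/mol, median sizes; in eight pairs out of ten the difference changes by at most 0.5 kcal/mol; 193 pairs can be ranked in electronic energy, and in the zero-point-corrected energy the ranking is unchanged in 187, reversed in none and lost, as too close, in 6; this pair is one of the pairs counted for the class.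

If a further pair from the class is to be judged, take the difference in the zero-point-corrected energy to be its value in electronic energy: within 0.5 kcal/mol of that value eight times out of ten; in 187 of the 193 ranked pairs the lower member stays the same; for a single reaction energy the median shift is 5.7 kcal/mol: at least twice a difference's 0.1 kcal/mol; the accuracy of the harmonic treatment is not what these counts test.

In this pair the difference is the same to the tenth at both settings, within the rule's 0.5 kcal/mol; and the methoxymethyl member keeps the lower reaction energy from electronic energy to the zero-point-corrected energy.

How often such an estimate holds was counted on some computed cases of the class; for further cases it may hold less often.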